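Next to the reacting atoms of `COC[C@H]1[C@H](C(=O)OC)[C@H:9]2[CH:8]=[N:4][C@@H:6]1[N:5]=[N:3]2>>COC[C@H]1[C@H](C(=O)OC)[CH:9]=[CH:8][N:4]=[CH:6]1.[N:3]#[N:5]` stand a methyl ester group and a methoxymethyl group. The step drawn here, read from left to right, is a retro-Diels-Alder loss of dinitrogen from the bicyclic adduct of an azine and an alkene.

Where exactly do these groups stand? The reactant has two bridgehead carbons, C9 and C6, each bearing one hydrogen. C9 is bonded to a ring carbon that bears the methyl ester group, and C6 is bonded to a ring carbon that bears the methoxymethyl group. These two substituted carbons are bonded to each other and form one bridge between C9 and C6.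

What are the other two bridges? One runs from C9 through C8, which bears one hydrogen, and N4 to C6, and N4-C8 is drawn double. The other runs from C9 through N3 and N5 to C6. N3-N5 is drawn double, and neither nitrogen carries a substituent. Each of the three bridges has two atoms, and any two bridges with the bridgeheads make a ring of six atoms.

Which bonds break? C9-N3 breaks and N5-C6 breaks, and N3 and N5 leave as dinitrogen, `[N:3]#[N:5]`, with N3-N5 as its triple bond.

What is new in the remaining molecule? C9-C8 rises to a double bond, N4-C8 drops to a single bond, and C6-N4 rises to a double bond. The product `COC[C@@H]1[CH:6]=[N:4][CH:8]=[CH:9][C@H]1C(=O)OC` has one ring of six atoms, one of them a nitrogen. C9 and C8 each bear one hydrogen on the new carbon-carbon double bond, and C6 bears one hydrogen on the new carbon-nitrogen double bond.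

Counted from the reactant at its lowest located minimum: electronic energies, gas phase, geometries from B3LYP-D3(BJ)/def2-SVP throughout. Between B3LYP-D3(BJ)/def2-SVP and ωB97M-V/def2-TZVP this step's barrier moves by +3.3 kcal/mol: from 7.2 kcal/mol to 10.5 kcal/mol. Of its class 376 steps are computed alike: for them that move has a median of +3.3 kcal/mol, and eight of ten lie between +2.8 kcal/mol and +3.8 kcal/mol: this step lies inside that span. An estimate for a next step of the class computed alike: its barrier at B3LYP-D3(BJ)/def2-SVP and the class's median on top, 0.5 kcal/mol either way, for the barrier at ωB97M-V/def2-TZVP; eight of ten or more of the counted steps bear that out. Taken as it is, this step's barrier at B3LYP-D3(BJ)/def2-SVP misses the one at ωB97M-V/def2-TZVP by 3.3 kcal/mol; adding the median gives 10.5 kcal/mol and leaves 0.0 kcal/mol: within the allowance. This step is one of the 376 steps counted.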